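`COc1ccc([N+:1]([BH3-:4])=[CH2:3])cc1>>COc1ccc([N:1]([BH2:4])[CH3:3])cc1`

`Clc1ccc([N+:1]([BH3-:4])=[CH2:3])cc1>>Clc1ccc([N:1]([BH2:4])[CH3:3])cc1`

The two reactions shown share their class: either one, taken from left to right as drawn, is a hydride shift from boron to carbon in the Lewis adduct of a borane and an imine.

A single group is exchanged between the two reactions: the 4-methoxyphenyl member carries a methoxy group on its benzene ring, and the 4-chlorophenyl member carries a chlorine atom at the same ring position. On the left-hand side of each reaction stands one molecule with two formal charges: N1 is a positively charged nitrogen, bonded to the ring, doubly bonded to the methylene carbon C3 and singly bonded to B4, and B4 is a negatively charged boron bearing three hydrogens, H4 among them. On the right-hand side stands one uncharged molecule, in which N1 bears the ring, a methyl group with C3 at its centre, and B4 with its two remaining hydrogens. The right-hand side has one new bond: H4-C3 forms. B4-H4 breaks, and C3-N1 drops to a single bond. The exchanged group stands on the ring carbon opposite the one bonded to N1. On each side it sits further off from the atoms whose bonds change: four bonds separate its ring carbon from N1.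

The same structures, optimised at B3LYP-D3(BJ)/def2-SVP, are used for both kinds of energy, and the harmonic frequencies come from that level; either member's reaction energy is a difference between the reactant and the product, each at its lowest located minimum: right-hand side less left-hand side; which member has the lower, that is the more negative, reaction energy is said only for differences above 1.0 kcal/mol; the four reaction energies are computed at B3LYP-D3(BJ)/def2-SVP for the gas phase; free energy is meant at 298.15 K, with each molecule as an ideal gas at 1 atm. Taken in electronic energy, the reaction energy is -30.4 kcal/mol in the 4-methoxyphenyl member's case and -32.2 kcal/mol in the 4-chlorophenyl member's: a difference of 1.8 kcal/mol, and the 4-chlorophenyl member lies lower. The 4-methoxyphenyl member has a reaction energy of -28.4 kcal/mol in free energy, the 4-chlorophenyl member one of -30.0 kcal/mol; the two differ by 1.6 kcal/mol, with the 4-chlorophenyl member the lower. The 4-chlorophenyl member's reaction energy less the 4-methoxyphenyl member's equals the energy of an exchange on paper, in which the 4-chlorophenyl member's reaction runs forwards and the 4-methoxyphenyl member's backwards. The step from electronic energy to free energy changes the reaction energy of the 4-methoxyphenyl member by +2.0 kcal/mol and that of the 4-chlorophenyl member by +2.2 kcal/mol; that takes the difference from -1.8 kcal/mol to -1.6 kcal/mol: a change of 0.2 kcal/mol. From 95 reactions of this class 130 pairs were formed and counted: the median shift of a reaction energy is 2.0 kcal/mol in size, the median change of a difference 0.5 kcal/mol; eight in ten differences change by 1.1 kcal/mol or less; for the 86 pairs that can be ranked in electronic energy, the ranking in free energy is the same in 70, reversed in none and too close to call in 16; the pairs counted for the class include this pair. Looking ahead to the next pair of this class, the difference in free energy can be put equal to the one in electronic energy, a rule that is off by 1.1 kcal/mol or less eight times out of ten; in 70 of the 86 ranked pairs the lower member stays the same; one reaction energy alone shifts by 2.0 kcal/mol in the median, at least double the 0.5 kcal/mol of a difference; the accuracy of the harmonic treatment is not what these counts test. In this pair the difference changes by 0.2 kcal/mol, within the rule's 1.1 kcal/mol; the 4-chlorophenyl member stays the lower member, in electronic energy and in free energy.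

How often such an estimate holds was counted on some computed cases of the class; for further cases it may hold less often.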